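The bonds to watch are labelled in `COC(OC)[c:7]1[n:4][n:3][n:8](-c2ccccc2)[n:9]1>>COC(OC)[C:7]#[N+:9][N-:8]c1ccccc1.[N:4]#[N:3]`: C7-N4 and N8-N3 break, and no bond forms between atoms that were apart. As drawn, from left to right, this step is a loss of dinitrogen from a 2,5-disubstituted tetrazole to a nitrile imine. The starting material, `COC(OC)[c:7]1[n:4][n:3][n:8](-c2ccccc2)[n:9]1`, is a five-membered ring of one carbon and four nitrogens. Going round it, C7 is bonded to N4, N4 to N3, N3 to N8, N8 to N9, and N9 back to C7. Two substituents sit on that ring. C7 carries a dimethoxymethyl group, a carbon with two methoxy groups and one hydrogen. N8 carries a phenyl group. N3, N4 and N9 carry nothing beyond their ring neighbours. Each of the two bonds that break ends at one of the substituted ring atoms: C7-N4 joins a carbon to a nitrogen, and N8-N3 joins two nitrogens. N9 stands between C7 and N8, and it stays bonded to both. Cutting the ring at those two bonds leaves a two-atom fragment, N3 and N4, and a three-atom fragment, C7, N9 and N8. The two-atom fragment leaves as dinitrogen, `[N:4]#[N:3]`, with N3-N4 drawn as a triple bond. The three-atom fragment becomes the open chain of `COC([C:7]#[N+:9][N-:8]c1ccccc1)OC`: C7-N9 is drawn as a triple bond, N9 bears a formal positive charge, and N8 bears a formal negative charge beside its phenyl group. Those two charges cancel, so this product is neutral overall, as the starting ring is. One molecule goes in and two come out. The geometries come from B3LYP-D3(BJ)/def2-SVP; the barriers, electronic energies in the gas phase, count from the reactant at its lowest located minimum. From B3LYP-D3(BJ)/def2-SVP to B3LYP-D3(BJ)/def2-TZVP this step's barrier goes from 39.3 kcal/mol to 35.9 kcal/mol: by -3.4 kcal/mol. In its class, 125 steps computed alike, the same change comes to -3.5 kcal/mol in the median and to between -3.8 kcal/mol and -3.2 kcal/mol in eight of ten: this step lies inside that span. What to allow for on a next step of this class computed alike: 0.3 kcal/mol around the barrier at B3LYP-D3(BJ)/def2-SVP with the class's median added, as in eight of ten or more of these steps. For this step too the sum came within the allowance: 35.8 kcal/mol, 0.1 kcal/mol from its barrier at B3LYP-D3(BJ)/def2-TZVP.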